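Let us draw the two molecules side by side: `C[C:6]#[N+:4][CH2-:1]` and `C[C:5]#[C:7]C1CCC1`. In the first, C1 is a methylene end drawn with a minus sign and two hydrogens, N4 next to it is drawn with a plus sign, and C6 beyond it carries a methyl group. In the second, a triple bond joins C5 and C7. C5 carries a methyl group, and C7 carries a cyclobutyl ring of four carbons. Each molecule offers two reacting ends, and there are two ways of pairing them.

Path 2 is drawn as `C[C:6]#[N+:4][CH2-:1].C[C:5]#[C:7]C1CCC1>>C[C:6]1=[N:4][CH2:1][C:5](C)=[C:7]1C1CCC1`. Its new bonds are C6-C7 and C1-C5. That puts the ring-bearing C7 beside the methyl-bearing C6, and it ties the methyl-bearing C5 to the methylene end. Path 1 is drawn as `C[C:6]#[N+:4][CH2-:1].C[C:5]#[C:7]C1CCC1>>C[C:6]1=[N:4][CH2:1][C:7](C2CCC2)=[C:5]1C`. Here the new bonds are C6-C5 and C1-C7, with the two alkyne carbons swapped. Each path makes two new bonds. Each product holds a five-membered ring with a carbon-carbon double bond in it, and the two products differ in where methyl and cyclobutyl sit on that double bond. What we want to know is how high each saddle point stands.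

The forecaster reasoned that methyl and cyclobutyl would hardly differ in their electronic effect. It thought that the matching of groups at the two ends would decide the matter. Path 1 would place the two small methyl groups on C6 and C5 and would set the cyclobutyl ring beside the hydrogen-only C1. On path 2 the cyclobutyl ring would have to sit beside the methyl group on C6. The forecaster expected that path 1 would have the lower barrier.

We fix our terms: the setting, unless another is named: electronic energy, ωB97M-V/def2-TZVP//B3LYP-D3(BJ)/def2-SVP, the gas phase; a barrier is measured from the separated molecules. The blind forecast that path 1 would have the lower barrier does not hold: the barrier in electronic energy above the separated molecules at ωB97M-V/def2-TZVP//B3LYP-D3(BJ)/def2-SVP in the gas phase on path 2, 10.4 kcal/mol, and that on path 1, 10.7 kcal/mol, are about the same.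

Now we go to the saddle points, and what we look for at each is the pair of distances between the atoms that are about to bond. We take path 2 to its saddle point. The optimised structure there has 2.47 Å for C6-C7 and 2.47 Å for C1-C5 at the transition state of path 2. Turning to path 1, C6-C5 at the transition state of path 1, 2.43 Å, is shorter than C1-C7, 2.52 Å.

The two paths share their starting molecules. Their barriers stand on one scale. On that scale, the barrier in electronic energy above the separated molecules at ωB97M-V/def2-TZVP//B3LYP-D3(BJ)/def2-SVP in the gas phase of path 1 and that of path 2 lie 0.3 kcal/mol apart, which counts as about the same. Path 2 and path 1 lie too close to name a winner.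

How far have the forming bonds come at these two points? The bond orders are of Wiberg's kind, in the IAO basis, at B3LYP-D3(BJ)/def2-SVP. At the transition state of path 2, C1-C5 and C6-C7 are about equally far along. For the other pairing, at the transition state of path 1, C1-C7 and C6-C5 are about equally far along. The two paths are about the same in the mean share of their change in bond order that the two forming bonds have made and the synchronicity, all at the transition state. As for where the saddle points stand along the way, the transition state is early in both paths.

We still have the products to look at, with the ring closed and both new bonds in place. The reaction energy in electronic energy between the separate, relaxed molecules of the two sides at ωB97M-V/def2-TZVP//B3LYP-D3(BJ)/def2-SVP in the gas phase on path 2, -93.9 kcal/mol, and that on path 1, -94.7 kcal/mol, are about the same.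

One last pair of barriers goes on the board. The barrier in electronic energy above the separated molecules at B3LYP-D3(BJ)/def2-SVP in the gas phase on path 2, 7.9 kcal/mol, and that on path 1, 8.2 kcal/mol, are about the same.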